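Start with what sits on the reacting atoms, taking the 4-fluorophenyl member as drawn: `[CH3:3][OH:9].Fc1ccc([C:1](C2CC2)=[O:7])cc1>>[CH2:3]=[O:9].Fc1ccc([C@H:1](C2CC2)[OH:7])cc1`. C1 is the carbonyl carbon of the ketone. It carries a cyclopropyl group and the group that varies, and O7 is its oxygen. The other reactant is `[CH3:3][OH:9]`, which serves all four members: C3 carries H3, and O9 carries H9.

Now the bond changes, shared by the whole series. H3-C1 and H9-O7 form, H3-C3 and O9-H9 break, all in the same step. C3-O9 rises to a double bond, and C1-O7 drops to a single bond. The products are `[CH2:3]=[O:9]` and the alcohol `[OH:7][C@H:1](c1ccc(F)cc1)C1CC1`, with the former H3 on C1 and the former H9 on O7.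

What differs between members? Only the group on C1. Besides the 4-fluorophenyl ketone, the series has `[O:7]=[C:1](C1CCC1)C1CC1`, `N#Cc1ccc([C:1](=[O:7])C2CC2)cc1` and `[O:7]=[C:1](c1ccco1)C1CC1`. The varied group stands directly on C1, the atom that takes up H3, and its attachment atom is two bonds from O7.

Grouping them as drawn: the 4-fluorophenyl and 4-cyanophenyl groups share a six-membered carbon ring. In each of these two, the fluorine or the cyano group sits at the ring position opposite the carbon joined to C1. The 2-furyl group is a five-membered ring with one oxygen in it, and C1 is joined to the ring carbon next to that oxygen. The cyclobutyl group is a four-membered ring with single bonds throughout. So three members put an unsaturated ring carbon on C1, and the cyclobutyl member puts a saturated one there, bearing one hydrogen.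

Open questions, to keep in front of me: how high is the barrier in each member, and what else moves from member to member along with it? Note to self: take one quantity at a time.

Energies now: what follows is electronic energy at ωB97M-V/def2-TZVP on geometries from B3LYP-D3(BJ)/def2-SVP in the gas phase wherever nothing else is named, with each barrier counted from the separated molecules. In the first pair, the barrier in electronic energy above the separated molecules at ωB97M-V/def2-TZVP//B3LYP-D3(BJ)/def2-SVP in the gas phase for the cyclobutyl member, 32.9 kcal/mol, is lower than that for the 4-fluorophenyl member, 34.5 kcal/mol. For the other pair, the barrier in electronic energy above the separated molecules at ωB97M-V/def2-TZVP//B3LYP-D3(BJ)/def2-SVP in the gas phase for the 4-cyanophenyl member, 33.7 kcal/mol, is lower than that for the 2-furyl member, 35.0 kcal/mol. The whole series covers a range of 2.1 kcal/mol between the lowest and the highest value of the barrier in electronic energy above the separated molecules at ωB97M-V/def2-TZVP//B3LYP-D3(BJ)/def2-SVP in the gas phase in the series.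

The reaction energy is the first quantity to set beside those barriers. The series has a reaction energy for the 4-fluorophenyl member of 12.5 kcal/mol in electronic energy between the separate, relaxed molecules of the two sides at ωB97M-V/def2-TZVP//B3LYP-D3(BJ)/def2-SVP in the gas phase. Beside that stands a reaction energy for the cyclobutyl member of 12.1 kcal/mol in electronic energy between the separate, relaxed molecules of the two sides at ωB97M-V/def2-TZVP//B3LYP-D3(BJ)/def2-SVP in the gas phase. The calculation then has a reaction energy for the 4-cyanophenyl member of 11.1 kcal/mol in electronic energy between the separate, relaxed molecules of the two sides at ωB97M-V/def2-TZVP//B3LYP-D3(BJ)/def2-SVP in the gas phase. And there is a reaction energy for the 2-furyl member of 14.0 kcal/mol in electronic energy between the separate, relaxed molecules of the two sides at ωB97M-V/def2-TZVP//B3LYP-D3(BJ)/def2-SVP in the gas phase.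

Next, the geometry of the saddle point. How far are the two hydrogens from the atoms they are leaving? The optimised structures have 1.34 Å for H3-C3 and 1.29 Å for O9-H9 at the transition state of the 4-fluorophenyl member, and 1.34 Å for H3-C3 and 1.27 Å for O9-H9 at the transition state of the cyclobutyl member. Alongside these stand 1.34 Å for H3-C3 and 1.27 Å for O9-H9 at the transition state of the 4-cyanophenyl member and 1.34 Å for H3-C3 and 1.30 Å for O9-H9 at the transition state of the 2-furyl member.

Distances are one view, and bonding and charge are another. For those, by bond order is meant the Wiberg bond order in the IAO basis, by charge the IAO charge, at B3LYP-D3(BJ)/def2-SVP. Where on the way between the two sides does the saddle point lie? The transition state is central in all four members.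

What charge does C1 carry, the atom with the varied group on it? The calculation has a charge of 0.26 e on C1 at the transition state of the 4-fluorophenyl member, beside a charge of 0.27 e on C1 at the transition state of the cyclobutyl member. For the remaining two it has a charge of 0.25 e on C1 at the transition state of the 4-cyanophenyl member and a charge of 0.25 e on C1 at the transition state of the 2-furyl member.

Then the new bond to oxygen. How far has H9-O7 come in each member? H9-O7 has made 63% of its change in bond order at the transition state of the 4-fluorophenyl member, and H9-O7 has made 59% of its change in bond order at the transition state of the cyclobutyl member. Likewise, H9-O7 has made 61% of its change in bond order at the transition state of the 4-cyanophenyl member, and H9-O7 has made 65% of its change in bond order at the transition state of the 2-furyl member.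

Inside a single member, how do the two bonds of one hydrogen stand to each other? For H3, H3-C3 and H3-C1 are about equally far along at the transition state of the 4-fluorophenyl member. For H9, H9-O7 and O9-H9 are about equally far along at the transition state of the 4-fluorophenyl member.

One more look at the ketone with the furan-type ring, comparing its two hydrogens: H3-C1 has made 48% of its change in bond order at the transition state of the 2-furyl member. Setting the bonds of H9 against that one, at the transition state of the 2-furyl member, H9-O7 is further along than H3-C1, and at the transition state of the 2-furyl member, O9-H9 is further along than H3-C1.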